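Let us begin with what the forecaster had on the board: two structures, an arrow between them, the bonds that change, and a question about how the step goes. It had no number from any calculation, neither an energy nor a length. We start from the same drawing: `C[N:4]=[N+:3]=[N-:1].C[C:7]#[C:9]c1cccnc1>>C[n:4]1[n:3][n:1][c:7](C)[c:9]1-c1cccnc1`. The step drawn here, read from left to right, is a 1,3-dipolar cycloaddition of an azide to an alkyne. Partner A is `C[N:4]=[N+:3]=[N-:1]`, which bears N1, N3 and N4, and partner B is `C[C:7]#[C:9]c1cccnc1`, which bears C7 and C9.

Let us read the labels slowly, since everything we say later hangs on them. N4 carries a methyl group, N3 stands in the middle of the chain, and N1 is the terminal nitrogen. In partner B, C7 carries a methyl group and C9 carries the pyridine ring. On the right of the arrow, N4-C9 is a new bond and N1-C7 is a new bond. The product has a five-membered ring made of N4, N3, N1, C7 and C9, with the pyridine ring still attached to C9.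

Now the forecast. The forecaster reasoned that partner B would have to bend and that partner A would have to leave its linear shape before any bonding could begin. The forecaster judged that the pyridine ring would activate partner B slightly, and that the methyl group on C7 would work slightly against it. The forecaster inferred a free-energy barrier from these two thoughts. For the geometry, the forecaster mistook N1 for the more nucleophilic end of partner A, and N4 for the more electrophilic end, though in an azide the substituted nitrogen is the more nucleophilic and the terminal nitrogen the more electrophilic. It reasoned that both forming bonds would still be long at the transition state, and that N1-C7 would be the shorter of the two. The forecaster concluded that the transition state would be central, resembling neither the reactants nor the product.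

We leave the drawing now and go to the calculation. It locates a saddle point with a single imaginary frequency of 413i cm-1, and the path runs in one stage. How long are the two new contacts at that point? The optimised structure has N4-C9 measuring 2.24 Å at the transition state. The forecast of 2.30 Å for N4-C9 is 0.06 Å longer than the calculated value and counts as a hit. On the terminal nitrogen we find N1-C7 measuring 2.14 Å. The forecast of 2.15 Å for N1-C7 is 0.01 Å longer than the calculated value and counts as a hit. For scale, in the product we have N4-C9 measuring 1.37 Å at the product end of the path and N1-C7 measuring 1.36 Å.

We want a second scale beside the ruler. Bond orders are Wiberg bond orders in the IAO basis and charges are IAO charges, at B3LYP-D3(BJ)/def2-SVP. The two new contacts carry N4-C9 with a bond order of 0.25 at the transition state and N1-C7 with a bond order of 0.31. Inside partner A we read N4-N3 with a bond order of 1.47 and N3-N1 with a bond order of 2.10, and in partner B we find C9-C7 with a bond order of 2.41. Set against the whole path, N4-C9 stands at 20% of its change in bond order, and N1-C7 stands at 23% of its change in bond order. The two forming bonds have made 22% of their change in bond order on average, and we note a synchronicity of 0.94 at the transition state. At the transition state, N1-C7 and N4-C9 are about equally far along. The blind forecast that the transition state would be central does not hold: this is an early transition state.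

Two smaller things before we leave the saddle point. Between the partners we count a net charge of 0.00 e on partner A at the transition state and a net charge of 0.00 e on partner B at the transition state. One more look at the motion across the saddle point: of the stretching of the two forming bonds in the imaginary mode, N1-C7 makes up 66%.

We come to the energies. Barriers are counted from the complex of the two partners; unless something else is named they are given in free energy (harmonic, 1 atm), in the gas phase, at ωB97X-D/def2-TZVP//B3LYP-D3(BJ)/def2-SVP. What do the frontier orbitals of the two partners offer? Partner A brings the HOMO of partner A at -7.0 eV at B3LYP-D3(BJ)/def2-SVP and the LUMO of partner A at -0.8 eV at B3LYP-D3(BJ)/def2-SVP. Partner B brings the HOMO of partner B at -6.5 eV at B3LYP-D3(BJ)/def2-SVP and the LUMO of partner B at -1.2 eV at B3LYP-D3(BJ)/def2-SVP. The gap from the HOMO of partner A to the LUMO of partner B at B3LYP-D3(BJ)/def2-SVP, 5.8 eV, and the gap from the HOMO of partner B to the LUMO of partner A at B3LYP-D3(BJ)/def2-SVP, 5.8 eV, are about the same. The step as a whole carries a -57.7 kcal/mol reaction energy in free energy (harmonic, 1 atm) between the minima at the two ends of the path at ωB97X-D/def2-TZVP//B3LYP-D3(BJ)/def2-SVP in the gas phase.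

What goes into the climb? We split it into the cost of distorting each partner and the interaction between them. The electronic distortion energy of partner A at B3LYP-D3(BJ)/def2-SVP in the gas phase, 19.1 kcal/mol, is larger than that of partner B, 10.4 kcal/mol. The 19.1 kcal/mol of electronic energy to distort partner A, the 10.4 kcal/mol of electronic energy to distort partner B and the electronic interaction energy of -14.7 kcal/mol between them add up to the barrier of 14.8 kcal/mol in electronic energy above the separated molecules at B3LYP-D3(BJ)/def2-SVP in the gas phase. Last comes the climb in free energy from the complex, where the calculation gives a barrier in free energy (harmonic, 1 atm) above the complex of the two partners at ωB97X-D/def2-TZVP//B3LYP-D3(BJ)/def2-SVP in the gas phase that comes to 30.5 kcal/mol. The blind forecast of 28.0 kcal/mol for the barrier in free energy (harmonic, 1 atm) above the complex of the two partners at ωB97X-D/def2-TZVP//B3LYP-D3(BJ)/def2-SVP in the gas phase lies 2.5 kcal/mol under the calculated value.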